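Which bonds must be made and broken in `C[Se@:6](=[O:1])[CH2:9][CH:3]1CCCC1>>C[Se:6][OH:1].C1CC[C:3](=[CH2:9])C1`, and what does the calculation say of this step and of a further step of its class?

As drawn, from left to right, this step is a selenoxide syn elimination.

H3-O1 must be made, and H3-C3 and C9-Se6 must be broken. The reactant `C[Se@:6](=[O:1])[CH2:9][CH:3]1CCCC1` is a selenoxide: Se6 carries a methyl group, a double bond to O1 and the methylene carbon C9, and it is drawn as a stereocentre. C9 is joined to C3, a member of a five-membered carbon ring, and C3 also bears H3. On the product side, C3-C9 rises to a double bond, and Se6-O1 drops to a single bond. One product, `C[Se:6][OH:1]`, has Se6 bonded to its methyl group and to O1, and O1 bears the former H3. The other product, `[CH2:9]=[C:3]1CCCC1`, is a five-membered carbon ring with C3 as the ring member that carries the methylene end C9.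

Electronic energies in the gas phase are used throughout; a reaction energy is the difference between the separate, relaxed molecules of the two sides; both levels are run on one set of geometries, from B3LYP-D3(BJ)/def2-SVP.

For this step the calculation gives a reaction energy of -7.2 kcal/mol at B3LYP/def2-SVP and of 0.0 kcal/mol at B3LYP-D3(BJ)/def2-SVP; the shift is +7.2 kcal/mol.

For this class (99 counted steps), the median shift is +8.2 kcal/mol, with eight of ten between +6.4 kcal/mol and +11.7 kcal/mol; this step is among those counted and lies inside that span.

On a further step of the class, add 8.2 kcal/mol to its reaction energy at B3LYP/def2-SVP to estimate the one at B3LYP-D3(BJ)/def2-SVP, allowing 3.5 kcal/mol, as far as that span reaches from the median; it is the shift's spread that the margin measures: how near either level comes to the true value is another matter.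

Applied to this step, the rule turns -7.2 kcal/mol into 1.0 kcal/mol (plus 8.2 kcal/mol), against 0.0 kcal/mol at B3LYP-D3(BJ)/def2-SVP; 1.0 kcal/mol apart, inside the margin.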